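`Cl/[CH:9]=[CH:5]/[CH:6]=[CH2:1].N#CCOC(=O)[CH:7]=[CH2:2]`

Chlorine sits on C9, one end of the diene `Cl/[CH:9]=[CH:5]/[CH:6]=[CH2:1]`, and the other end, C1, is a methylene carbon with two hydrogens. The inner carbons, C5 and C6, carry one hydrogen each, with C9 doubly bonded to C5 and C6 doubly bonded to C1. The partner is the alkene `N#CCOC(=O)[CH:7]=[CH2:2]`. Its C7 carries an ester group, and its C2 is a methylene end with two hydrogens. The single-bonded oxygen of that ester carries a methylene group that ends in a cyano group. Two new bonds join the molecules. C1-C7 forms between the methylene end of the diene and the ester-bearing carbon, and C9-C2 forms between the chlorine-bearing carbon and the methylene end of the alkene. C7-C2, C1-C6 and C5-C9 each drop to a single bond, and C6-C5 rises to a double bond. The product is `N#CCOC(=O)[C@@H:7]1[CH2:1][CH:6]=[CH:5][C@H:9](Cl)[CH2:2]1`. What is new in it is a ring of six carbon atoms with one double bond. C9 now bears the chlorine and C2 as neighbours, and C7 bears the ester group, C1 and C2.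

Of this reaction's class 31 reactions are computed by us and summarised on a card (the numbers of one class's reactions, counted together); each is, as drawn, a Diels-Alder reaction; they all pair a 1-substituted open-chain diene with a monosubstituted alkene; where a reaction has more than one path, the card counts the one that puts the dienophile's carbonyl, cyano or nitro group on its double bond endo (under the diene, towards its two inner carbons) and places the carbon that bears it 1,3 to the diene's substituted carbon on the new ring. Measured from the separated molecules, every barrier here is an electronic energy at ωB97M-V/def2-TZVP//B3LYP-D3(BJ)/def2-SVP in the gas phase. The card's barriers have a median of 18.5 kcal/mol; eight of ten lie between 14.6 kcal/mol and 22.4 kcal/mol. As an estimate for a member left out, the median of the others has a mean absolute error of 3.6 kcal/mol; for 10% of the members it lies within two kcal/mol. Estimated from the other members alone, this reaction's barrier is 18.6 kcal/mol. Computed for this reaction itself, the barrier is 14.9 kcal/mol. Held against the range that eight in ten of the card's barriers fill, this barrier lies inside it. The estimate stands 3.7 kcal/mol too high, which is about as large as the 3.6 kcal/mol that the card errs by on the mean. The card tells the two forming bonds by their length: in each of its reactions the shorter one and the longer one; at the saddle point, for the shorter forming bond (C9-C2 here) the card's middle eight tenths run from 2.06 Å to 2.15 Å, the card's estimate is 2.11 Å, the calculated length 2.11 Å; for the longer forming bond (C1-C7 here) the card's middle eight tenths run from 2.33 Å to 2.52 Å, the card's estimate is 2.42 Å, the calculated length 2.40 Å.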